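`Clc1ccc([C:1]([CH:9]=[C:2]=[O:6])=[O:7])cc1.C[C:4]#[CH:5]`

Bonds to make: O7-C4 and C2-C5, in `Clc1ccc([C:1]([CH:9]=[C:2]=[O:6])=[O:7])cc1.C[C:4]#[CH:5]>>C[c:4]1[o:7][c:1](-c2ccc(Cl)cc2)[cH:9][c:2](=[O:6])[cH:5]1`. Bonds to break outright: none; every other change here is a change of bond multiplicity between atoms that stay bonded.

The step drawn here, read from left to right, is a [4+2] cycloaddition of an alpha-oxoketene with an alkyne to a 4H-pyran-4-one.

Left side, the alpha-oxoketene `[O:6]=[C:2]=[CH:9][C:1](=[O:7])c1ccc(Cl)cc1`: O7 is the ketone oxygen on C1, and C1 also carries a para-chlorophenyl group and is joined to C9. C9 carries one hydrogen and is double-bonded to C2, the ketene carbon, which is double-bonded to O6. Left side, the alkyne `[CH:5]#[C:4]C`, which is propyne: C4 carries the methyl group, C5 carries one hydrogen, and C4-C5 is the triple bond. The two ends of the alkyne differ, and the drawing pairs the methyl-bearing C4 with O7 and the hydrogen-bearing C5 with C2.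

Right side, the single product `C[c:4]1[cH:5][c:2](=[O:6])[cH:9][c:1](-c2ccc(Cl)cc2)[o:7]1`. It is a six-membered ring with one oxygen in it. O7 is that ring oxygen, bonded to C1 and C4; C2 is bonded to C9 and C5 and is the ring ketone carbon, with O6 outside the ring.

Inside the oxoketene part, O7-C1 drops to a single bond. C1-C9 rises to a double bond. C9-C2 drops to a single bond. In the alkyne part, C4-C5 is a double bond on the product side.

Each reaction energy is taken between the separate, relaxed molecules of the two sides; the comparison is of electronic energies in the gas phase; one set of geometries, optimised at B3LYP-D3(BJ)/def2-SVP, serves both levels.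

From B3LYP-D3(BJ)/def2-SVP to ωB97M-V/def2-TZVP this step's reaction energy goes from -63.5 kcal/mol to -57.3 kcal/mol, a shift of +6.2 kcal/mol.

Over 277 counted steps of this class, the same change of level shifts the reaction energy by +6.0 kcal/mol in the median, by +4.5 kcal/mol to +7.2 kcal/mol in eight of ten; among those counted, this step lies inside that span.

With a further step of this class in hand, the reaction energy at ωB97M-V/def2-TZVP is estimated as the one at B3LYP-D3(BJ)/def2-SVP plus 6.0 kcal/mol, give or take 1.5 kcal/mol, that span's farthest reach from its median; the margin is on the shift between the two levels alone, not on how accurate either level is.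

Applied to this step, the rule turns -63.5 kcal/mol into -57.5 kcal/mol (plus 6.0 kcal/mol); the calculation at ωB97M-V/def2-TZVP has -57.3 kcal/mol; 0.2 kcal/mol apart, inside the margin.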